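Exam question: for the step `C[C:10]([CH3:3])=[CH:1][CH-:7][N+:2]#[C:8]c1cccnc1>>C[C:10](=[CH2:3])/[CH:1]=[CH:7]\[N:2]=[CH:8]\c1cccnc1`, follow the path from the reactant end to the product end, and say where the transition state lies and how high the barrier is.

Answer, starting from the structures. C10 carries two methyl groups; C3 is the carbon of one of them, and H3 is one of its hydrogens. C10 is also joined by a double bond to C1. C1 bears one hydrogen and is linked to C7, a carbon with one hydrogen and the formal negative charge. C7 is bonded to N2, which has the formal positive charge and a triple bond to C8. C8 bears a pyridine ring and, in the reactant, no hydrogen. The pyridine ring is drawn alike on both sides, and so is the methyl group on C10 that keeps its three hydrogens. In the drawn product, C3 is a methylene end on C10, C8 holds the former H3 beside the pyridine ring, and the formal charges are gone. The bonds to H3 are the ones that change as drawn: H3-C8 forms and H3-C3 breaks. Along the chain, C3-C10 rises to a double bond, C1-C7 rises to a double bond, C10-C1 drops to a single bond, and N2-C8 drops to a double bond.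

The step drawn here, read from left to right, is a [1,6] shift of hydrogen from a methyl group, cis to the dipole on the far carbon of the vinyl group, to the nitrile carbon of a C-vinyl nitrile ylide, giving a 2-azatriene.

For what comes next, here the level is B3LYP-D3(BJ)/def2-SVP in the gas phase, energies are told in electronic energy and a barrier is measured from the minimum at the reactant end of the path, save where something else is named, and bond orders are Wiberg bond orders in the IAO basis.

The atom to follow is H3, bonded to C3 at the reactant end. In the calculation, the point at 27% of the stretch of the path in which the bonds change has an electronic energy at B3LYP-D3(BJ)/def2-SVP in the gas phase of 6.1 kcal/mol above the minimum at the reactant end of the path, with 1.90 Å for H3-C8 (bond order 0.09), 1.12 Å for H3-C3 (0.85).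

Where does the transition state lie? The transition state lies at 62% of the stretch of the path in which the bonds change.

How high is it? The calculation finds a barrier of 10.5 kcal/mol above the minimum at the reactant end of the path, in electronic energy at B3LYP-D3(BJ)/def2-SVP in the gas phase, with a barrier of 13.8 kcal/mol above the minimum at the reactant end of the path, in electronic energy at ωB97M-V/def2-TZVP//B3LYP-D3(BJ)/def2-SVP in the gas phase beside it.

Is the transition state early, central or late? Early or late is judged here by the bond orders: on average the two forming and breaking bonds have come 42% of their way at the transition state (early under 40%, late over 60%), which makes it central; the place on the way, in per cent of the stretch, is a second measure.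

The path has a single stage.

Then H3, C8 and C3 are the atoms to look at again: the point at 96% of the stretch of the path in which the bonds change has an electronic energy at B3LYP-D3(BJ)/def2-SVP in the gas phase of 4.8 kcal/mol below the minimum at the reactant end of the path, with 1.10 Å for H3-C8 (bond order 0.86), 1.95 Å for H3-C3 (0.05).

At 96% of that stretch the path is not yet at its end: the energy there lies 13.9 kcal/mol above the minimum at the product end of the path.

The step has a reaction energy of -18.7 kcal/mol between the minima at the two ends of the path, in electronic energy at B3LYP-D3(BJ)/def2-SVP in the gas phase.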